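Two bonds have to break in `C[n:9]1[n:2][n:3][c:1](-c2ccoc2)[n:5]1>>C[N-:9][N+:5]#[C:1]c1ccoc1.[N:2]#[N:3]`: C1-N3 and N9-N2. No bond forms between atoms that stand apart in the reactant. As drawn, C1-N5 is a triple bond on the product side, and N2-N3 is the triple bond of the departing dinitrogen.

The tetrazole ring has five atoms, four of them nitrogen. A methyl group stands on N9 and a furan ring on C1, and both stay where they are. Going around the ring, N2 and N3 are neighbours, so cutting the two bonds on either side of that pair releases them as one molecule. The three atoms left, N9, N5 and C1, make up an open chain, with a negative formal charge on N9 and a positive one on N5.

The step drawn here, read from left to right, is a loss of dinitrogen from a 2,5-disubstituted tetrazole to a nitrile imine.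

How high is the barrier of this step? Does the number depend on the point from which the count starts? How does it respond to another level of theory, or to a continuum around the molecule?

A barrier needs its terms before it can be quoted: energies are given in electronic energy at ωB97M-V/def2-TZVP//B3LYP-D3(BJ)/def2-SVP in the gas phase, unless something else is named, and a barrier is counted from the reactant at its lowest located minimum. For this saddle point the calculation arrives at a barrier in electronic energy above the reactant at its lowest located minimum at ωB97M-V/def2-TZVP//B3LYP-D3(BJ)/def2-SVP in the gas phase that comes to 51.6 kcal/mol.

From where does the count start? The reactant has a lowest minimum, and the path through the saddle point has a minimum of its own at its reactant end. Each can serve as the zero. Starting from the end of the path, the climb is a barrier in electronic energy above the minimum at the reactant end of the path at ωB97M-V/def2-TZVP//B3LYP-D3(BJ)/def2-SVP in the gas phase that comes to 51.6 kcal/mol.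

What happens to the barrier when the energies are evaluated anew on fixed structures? Keeping the structures of the saddle point and of the minima on both sides as B3LYP-D3(BJ)/def2-SVP gave them, the barrier in electronic energy above the reactant at its lowest located minimum in the gas phase is 44.2 kcal/mol at B3LYP-D3(BJ)/def2-SVP, 53.1 kcal/mol at PBE0-D3(BJ)/def2-SVP, 51.5 kcal/mol at ωB97X-D/6-311+G(d,p), 52.0 kcal/mol at ωB97X-D/def2-TZVP and 51.6 kcal/mol at ωB97M-V/def2-TZVP.

How far does each of these stand from the geometry's own level? Set against B3LYP-D3(BJ)/def2-SVP, PBE0-D3(BJ)/def2-SVP//B3LYP-D3(BJ)/def2-SVP raises the barrier, counted from the reactant at its lowest located minimum, by 8.9 kcal/mol, both in electronic energy in the gas phase. Next in the series, set against B3LYP-D3(BJ)/def2-SVP, ωB97X-D/6-311+G(d,p)//B3LYP-D3(BJ)/def2-SVP raises the barrier, counted from the reactant at its lowest located minimum, by 7.3 kcal/mol, both in electronic energy in the gas phase. With the remaining basis, set against B3LYP-D3(BJ)/def2-SVP, ωB97X-D/def2-TZVP//B3LYP-D3(BJ)/def2-SVP raises the barrier, counted from the reactant at its lowest located minimum, by 7.8 kcal/mol, both in electronic energy in the gas phase.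

A continuum around the molecule is the final thing varied here. Two solvents are on hand, each in two continuum models. For the first of them, going from the gas phase to a conductor-like polarizable continuum model of toluene at B3LYP-D3(BJ)/def2-SVP, in electronic energy, raises the barrier, counted from the reactant at its lowest located minimum, by 1.7 kcal/mol, and going from the gas phase to the SMD (solvation model based on density) continuum model of toluene at B3LYP-D3(BJ)/def2-SVP, in electronic energy, raises the barrier, counted from the reactant at its lowest located minimum, by 2.6 kcal/mol. For the other solvent, going from the gas phase to a conductor-like polarizable continuum model of acetonitrile at B3LYP-D3(BJ)/def2-SVP, in electronic energy, raises the barrier, counted from the reactant at its lowest located minimum, by 3.1 kcal/mol, and going from the gas phase to the SMD (solvation model based on density) continuum model of acetonitrile at B3LYP-D3(BJ)/def2-SVP, in electronic energy, raises the barrier, counted from the reactant at its lowest located minimum, by 4.2 kcal/mol.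

Where does the step lead, once the ring has opened and dinitrogen has gone?

The calculation finds a reaction energy in electronic energy between the minima at the two ends of the path at B3LYP-D3(BJ)/def2-SVP in the gas phase that comes to 24.1 kcal/mol.

The path ends on a reaction energy in electronic energy between the minima at the two ends of the path at ωB97M-V/def2-TZVP//B3LYP-D3(BJ)/def2-SVP in the gas phase that comes to 25.9 kcal/mol.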